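Let us look at what sits on the reacting atoms in `O=C1CC[N+:8](=[CH2:2])[N-:5]1.Fc1ccccc1[C:1]#[CH:9]>>O=C1CC[N:8]2[CH2:2][C:1](c3ccccc3F)=[CH:9][N:5]12`. N5 carries the negative charge and stands next to the carbonyl carbon of the ring. N8 carries the positive charge and a double bond to the methylene end, C2. On the alkyne, C1 bears the phenyl ring with its ortho fluorine, and C9 bears a hydrogen. The bonds that must form are C2-C1 and N5-C9, and C2-N8 drops to a single bond.

The step drawn here, read from left to right, is a 1,3-dipolar cycloaddition of an azomethine imine to an alkyne.

From these structures the forecaster reasoned that the carbonyl group beside N5 would lower the reactivity of the dipole. It thought that the pi system of the alkyne would be weakly polarized. It reasoned that the aryl ring would activate the triple bond only slightly. All of this should push the barrier up. On the energy of the step, the forecaster reasoned that two pi bonds would be traded for two new sigma bonds. It expected the double bond left between C1 and C9 to be conjugated with the aryl ring. The step should give off energy on that count.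

Now we need a convention for the board: unless something else is named, an energy here is an electronic energy at ωB97M-V/def2-TZVP on geometries from B3LYP-D3(BJ)/def2-SVP in the gas phase and a barrier is counted from the separated molecules. The calculation gives a barrier of 8.2 kcal/mol at ωB97M-V/def2-TZVP//B3LYP-D3(BJ)/def2-SVP in the gas phase, in electronic energy, above the separated molecules. The blind forecast of 19.0 kcal/mol for the barrier in electronic energy above the separated molecules at ωB97M-V/def2-TZVP//B3LYP-D3(BJ)/def2-SVP in the gas phase lies 10.8 kcal/mol over the calculated value.

We keep this saddle point and change the kind of energy. Zero-point energy brings us to a barrier of 9.4 kcal/mol at ωB97M-V/def2-TZVP//B3LYP-D3(BJ)/def2-SVP in the gas phase, in electronic energy with zero-point energy, above the separated molecules. Enthalpy brings us to a barrier of 8.9 kcal/mol at ωB97M-V/def2-TZVP//B3LYP-D3(BJ)/def2-SVP in the gas phase, in enthalpy, above the separated molecules. The free energy stands at a barrier of 23.0 kcal/mol at ωB97M-V/def2-TZVP//B3LYP-D3(BJ)/def2-SVP in the gas phase, in free energy (harmonic, 1 atm), above the separated molecules. The treatment of the low modes leads us to a barrier of 23.5 kcal/mol at ωB97M-V/def2-TZVP//B3LYP-D3(BJ)/def2-SVP in the gas phase, in free energy (low modes after Grimme, 1 atm), above the separated molecules.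

The standard state names the reference to which a free energy refers: a fixed pressure for a gas, or a fixed concentration for a dissolved species. On the concentration scale, the harmonic treatment comes to a barrier of 21.1 kcal/mol at ωB97M-V/def2-TZVP//B3LYP-D3(BJ)/def2-SVP in the gas phase, in free energy (harmonic, 1 M), above the separated molecules. On that scale, the low-mode treatment comes to a barrier of 21.6 kcal/mol at ωB97M-V/def2-TZVP//B3LYP-D3(BJ)/def2-SVP in the gas phase, in free energy (low modes after Grimme, 1 M), above the separated molecules.

Now we hold the geometries still and change the level. Side by side, the barrier in electronic energy above the separated molecules in the gas phase, always with the saddle point and the minima on both sides as optimised at B3LYP-D3(BJ)/def2-SVP, comes to 3.9 kcal/mol at B3LYP-D3(BJ)/def2-SVP, 3.1 kcal/mol at B3LYP-D3(BJ)/6-31G(d), 8.9 kcal/mol at B3LYP-D3(BJ)/def2-TZVP, 9.4 kcal/mol at M06-2X/def2-TZVP and 8.2 kcal/mol at ωB97M-V/def2-TZVP. Taking them one at a time, with B3LYP-D3(BJ)/def2-SVP as the reference, B3LYP-D3(BJ)/6-31G(d)//B3LYP-D3(BJ)/def2-SVP moves the barrier, counted from the separated molecules, by no more than 0.8 kcal/mol, in electronic energy in the gas phase: the two values count as about the same. Then, with B3LYP-D3(BJ)/def2-SVP as the reference, B3LYP-D3(BJ)/def2-TZVP//B3LYP-D3(BJ)/def2-SVP gives a barrier, counted from the separated molecules, that is 5.0 kcal/mol higher, in electronic energy in the gas phase. And with B3LYP-D3(BJ)/def2-SVP as the reference, M06-2X/def2-TZVP//B3LYP-D3(BJ)/def2-SVP gives a barrier, counted from the separated molecules, that is 5.5 kcal/mol higher, in electronic energy in the gas phase.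

Last, we surround the structures with a continuum. The barrier, counted from the separated molecules, rises by 6.7 kcal/mol on the way from the gas phase into a conductor-like polarizable continuum model of acetonitrile, at B3LYP-D3(BJ)/def2-SVP, in electronic energy. With the second model of that solvent, the barrier, counted from the separated molecules, rises by 5.9 kcal/mol on the way from the gas phase into the SMD (solvation model based on density) continuum model of acetonitrile, at B3LYP-D3(BJ)/def2-SVP, in electronic energy. For the other solvent, the barrier, counted from the separated molecules, rises by 3.5 kcal/mol on the way from the gas phase into a conductor-like polarizable continuum model of toluene, at B3LYP-D3(BJ)/def2-SVP, in electronic energy. Its second model completes the set: the barrier, counted from the separated molecules, rises by 2.7 kcal/mol on the way from the gas phase into the SMD (solvation model based on density) continuum model of toluene, at B3LYP-D3(BJ)/def2-SVP, in electronic energy.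

Now to where the step leads. We read a -53.0 kcal/mol reaction energy at B3LYP-D3(BJ)/def2-SVP in the gas phase, in electronic energy, between the minima at the two ends of the path. We then read a -52.1 kcal/mol reaction energy at ωB97M-V/def2-TZVP//B3LYP-D3(BJ)/def2-SVP in the gas phase, in electronic energy, between the minima at the two ends of the path. The step also shows a -60.6 kcal/mol reaction energy at ωB97M-V/def2-TZVP//B3LYP-D3(BJ)/def2-SVP in the gas phase, in electronic energy, between the separate, relaxed molecules of the two sides. The blind forecast of -55.0 kcal/mol for the reaction energy in electronic energy between the separate, relaxed molecules of the two sides at ωB97M-V/def2-TZVP//B3LYP-D3(BJ)/def2-SVP in the gas phase lies 5.6 kcal/mol over the calculated value.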